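`C[C:4]([CH3:5])=[C:7](c1cc(F)cc(F)c1)[CH:9]=[O:8]`

The bonds to be made and broken are H5-O8, which forms, and H5-C5, which breaks, in the reaction `C[C:4]([CH3:5])=[C:7](c1cc(F)cc(F)c1)[CH:9]=[O:8]>>C[C:4](=[CH2:5])/[C:7](c1cc(F)cc(F)c1)=[CH:9]\[OH:8]`. As drawn, from left to right, this step is a [1,5] sigmatropic shift of hydrogen from a methyl group, cis to the carbonyl group, to the oxygen of an enone or enal, giving a dienol.

The reactant `C[C:4]([CH3:5])=[C:7]([CH:9]=[O:8])c1cc(F)cc(F)c1` is a single molecule, an enal whose carbon-carbon double bond, C4-C7, carries four carbon substituents and no hydrogen. C4 bears two methyl groups. One of these is the labelled group: its carbon, C5, holds H5 and two further hydrogens. C7 bears the formyl carbon C9 and an aryl group, a phenyl ring with a fluorine atom at each of its two meta positions. C9 bears one hydrogen and is double-bonded to O8, which bears no hydrogen in the reactant.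

In the product `[CH2:5]=[C:4](C)/[C:7](=[CH:9]\[OH:8])c1cc(F)cc(F)c1`, a dienol, the former H5 stands on O8, which is now a hydroxyl oxygen. C5-C4 rises to a double bond, and C5 becomes a methylene end. C4-C7 drops to a single bond. C7-C9 rises to a double bond, drawn with O8 cis to C4. C9-O8 drops to a single bond.

The two barriers told here count from the reactant at its lowest located minimum; in this class one molecule passes through the saddle point; all at B3LYP-D3(BJ)/def2-SVP, geometries and harmonic frequencies too, as an ideal gas at 298.15 K and 1 atm. From electronic to Gibbs free energy a barrier adds three changes: zero-point energy, thermal enthalpy, and entropy times minus the temperature. This step's correction, -1.4 kcal/mol, is the barrier in free energy, 23.8 kcal/mol, less the electronic barrier, 25.2 kcal/mol. -1.6 kcal/mol is the median correction over 225 of the class's steps, and -2.0 kcal/mol to -1.2 kcal/mol holds four in five of them; the step told here lies inside that range. Taking 1.6 kcal/mol off the electronic barrier of each of these steps gave the one in free energy to within 0.4 kcal/mol in at least four cases in five: the margin to keep. Tried on this step: 25.2 kcal/mol with 1.6 kcal/mol taken off comes to 23.6 kcal/mol; the calculation gives 23.8 kcal/mol: 0.2 kcal/mol off, inside the margin.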